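`C/[N+:2]([CH2-:8])=[CH:7]/C#N.C[Se][CH:4]=[CH2:9]`

What happens to this ring closure when the methyl group on C4 is replaced by a methylseleno group?

Let us take it slowly and begin with the drawings. The molecule `[CH2-:8]/[N+:2](C)=[CH:7]\C#N` carries a cyano group on C7 and a methyl group on N2, while C8 is a bare methylene end. Its partner is either `[CH2:9]=[CH:4][Se]C` or `[CH2:9]=[CH:4]C`. In each alkene C9 is the bare methylene end, and C4 bears the group that we vary. Two new bonds form, C7-C9 and C8-C4, and C9-C4 and N2-C7 each drop to a single bond. The varied group is the one difference between the two reactions, and it stands right on an atom that gains a bond.

What might one say from the structures alone? The forecaster expected the methyl group to give weak help and to leave a rather unactivated alkene. The forecaster reasoned that the lone pairs of selenium would push electron density into the alkene. It thought that selenium would help most on the carbon attacked by C8. The forecaster expected the methylseleno member to have the lower barrier, and it guessed a size for the gap.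

What follows is electronic energy at ωB97M-V/def2-TZVP on geometries from B3LYP-D3(BJ)/def2-SVP in the gas phase wherever nothing else is named, with each barrier counted from the separated molecules. Take the direction of the effect. The blind forecast that the methylseleno member would have the lower barrier holds: the barrier in electronic energy above the separated molecules at ωB97M-V/def2-TZVP//B3LYP-D3(BJ)/def2-SVP in the gas phase for the methyl member, 4.7 kcal/mol, is higher than that for the methylseleno member, 1.2 kcal/mol. On the size of the gap, the blind forecast of 2.5 kcal/mol for the gap by which the methylseleno member would lie below the other, both barriers taken in electronic energy above the separated molecules at ωB97M-V/def2-TZVP//B3LYP-D3(BJ)/def2-SVP in the gas phase, came out 1.0 kcal/mol too small, which counts as a hit. In the calculation, the barrier in electronic energy above the separated molecules at ωB97M-V/def2-TZVP//B3LYP-D3(BJ)/def2-SVP in the gas phase of the methylseleno member lies 3.5 kcal/mol below that of the methyl member.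

Now the transition states, both of endo shape. For what comes next, the bond orders are of Wiberg's kind, in the IAO basis and the charges are IAO charges, at B3LYP-D3(BJ)/def2-SVP. Start at the atom that bears the group, with the bond that reaches it. C8-C4 at the transition state of the methyl member, 2.28 Å, is shorter than that bond at the transition state of the methylseleno member, 2.36 Å. Now look at the other new bond, at the methylene end of the alkene. C7-C9 at the transition state of the methyl member, 2.50 Å, is longer than that bond at the transition state of the methylseleno member, 2.42 Å.

Next, compare the two bonds within each member. In the methyl member, C8-C4 at the transition state of the methyl member, 2.28 Å, is shorter than C7-C9, 2.50 Å. In the methylseleno member, C7-C9 at the transition state of the methylseleno member, 2.42 Å, is longer than C8-C4, 2.36 Å. For that member, C8-C4 and C7-C9 are about equally far along at the transition state of the methylseleno member. Along the path as a whole, the transition state is early in both members.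

Return now to the atom that bears the group. The charge on C4 at the transition state of the methylseleno member, -0.30 e, is more negative than that at the transition state of the methyl member, -0.14 e. On the other reacting carbons, the two members are about the same in the charge on C7, the charge on C8 and the charge on C9, all at the transition state.

Where does the step end? The reaction energy in electronic energy between the separate, relaxed molecules of the two sides at ωB97M-V/def2-TZVP//B3LYP-D3(BJ)/def2-SVP in the gas phase for the methyl member, -62.8 kcal/mol, and that for the methylseleno member, -63.2 kcal/mol, are about the same. The geometries also come with barriers of their own. The barrier in electronic energy above the separated molecules at B3LYP-D3(BJ)/def2-SVP in the gas phase for the methyl member, 1.6 kcal/mol, is higher than that for the methylseleno member, -1.4 kcal/mol.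

Which distance at the transition state goes along with the barrier in this pair?

In this pair the lower barrier in electronic energy above the separated molecules at ωB97M-V/def2-TZVP//B3LYP-D3(BJ)/def2-SVP in the gas phase goes with the longer C8-C4 distance at the transition state.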